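Start with what sits around the reacting atoms in `CS[C:9](=[S:2])[O:1][C@:6](C)(C(=O)N(C)C)[CH3:8]>>CS[C:9]([SH:2])=[O:1].CN(C)C(=O)[C:6](C)=[CH2:8]`. C6 bears a methyl group, the dimethylamide group, the carbon C8 and the oxygen O1. O1 joins C6 to C9. C9 carries the double-bonded sulfur S2 and a second sulfur with a methyl group on it. H8 sits on C8, and you can trace the ring that S2 can reach: at the transition state, S2, H8, C8, C6, O1 and C9 form a ring of six atoms. Now read the changes off the two sides. H8-S2 forms, and H8-C8 and C6-O1 break. C8-C6 rises to a double bond, O1-C9 rises to a double bond, and C9-S2 drops to a single bond.

The step drawn here, read from left to right, is a Chugaev elimination.

What should you expect from these structures alone? The forecaster reasoned that the alkene taking shape between C6 and C8 would weaken C6-O1. It thought the transfer of the plain methyl hydrogen H8 would be the less favoured part of the step. The forecaster judged that the ring shape would be the less comfortable of two and would push the barrier up somewhat. It guessed a definite figure for that barrier. The forecaster reasoned that H8-C8 would change ahead of H8-S2. It concluded that the transition state would sit near the middle of the path. It pictured a single saddle with no intermediate, so that the path would run in one stage.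

Now follow the path from the reactant end, and take two conventions along. What follows is electronic energy at B3LYP-D3(BJ)/def2-SVP in the gas phase, with each barrier counted from the minimum at the reactant end of the path, wherever nothing else is named. By bond order is meant the Wiberg bond order in the IAO basis.

Keep your eye on H8 and on C6-O1. Once 5% of the stretch of the path in which the bonds change lies behind, the electronic energy at B3LYP-D3(BJ)/def2-SVP in the gas phase has come to 12.4 kcal/mol above the minimum at the reactant end of the path; H8-S2 measures 2.27 Å (bond order 0.05), H8-C8 measures 1.10 Å (0.90), C6-O1 measures 1.61 Å (0.76).

Do the bonds change together or one after the other? Along the path C6-O1 changes before H8-S2. The blind forecast that H8-C8 would change before H8-S2 along the path does not hold: along the path H8-C8 and H8-S2 change together. For the profile as a whole, the forecast that the path would run in one stage holds: along the path the bonds change in one stage.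

Where does the transition state lie? 58% of the stretch of the path in which the bonds change lies before the transition state. As for its position, the blind forecast that the transition state would be central holds: early or late is judged here by the bond orders: on average the three forming and breaking bonds have come 44% of their way at the transition state (early under 40%, late over 60%), which makes it central; the place on the way, in per cent of the stretch, is a second measure.

Look again at H8-S2, H8-C8 and C6-O1 there. Once 58% of the stretch of the path in which the bonds change lies behind, the electronic energy at B3LYP-D3(BJ)/def2-SVP in the gas phase has come to 24.3 kcal/mol above the minimum at the reactant end of the path; H8-S2 measures 1.90 Å (bond order 0.26), H8-C8 measures 1.21 Å (0.65), C6-O1 measures 2.21 Å (0.21).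

How high is the climb? The calculation puts it at a 31.5 kcal/mol barrier above the minimum at the reactant end of the path, in electronic energy at ωB97M-V/def2-TZVP//B3LYP-D3(BJ)/def2-SVP in the gas phase. Beside it stands a 24.3 kcal/mol barrier above the minimum at the reactant end of the path, in electronic energy at B3LYP-D3(BJ)/def2-SVP in the gas phase. The blind forecast of 32.0 kcal/mol for the barrier in electronic energy above the minimum at the reactant end of the path at B3LYP-D3(BJ)/def2-SVP in the gas phase proved 7.7 kcal/mol too high.

The point at 58% of the stretch of the path in which the bonds change is not the path's end: its energy stands 21.9 kcal/mol above the minimum at the product end of the path. The calculation gives a 2.4 kcal/mol reaction energy between the minima at the two ends of the path, in electronic energy at B3LYP-D3(BJ)/def2-SVP in the gas phase.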